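Student: For `C[C:8](C)=[O+:6][O-:9].Fc1c(F)c(F)c(C[NH2:3])c(F)c1F>>C[C:8](C)([O:6][OH:9])[NH:3]Cc1c(F)c(F)c(F)c(F)c1F`, which molecule hands electrons to which, and which bond changes first?

Tutor: Begin with the frontier orbitals of the two molecules. Partner A is `C[C:8](C)=[O+:6][O-:9]`, which bears O6, C8 and O9, and partner B is `[NH2:3]Cc1c(F)c(F)c(F)c(F)c1F`, which bears H3 and N3. Partner A carries the HOMO of partner A at -6.0 eV at B3LYP-D3(BJ)/def2-SVP and the LUMO of partner A at -1.6 eV at B3LYP-D3(BJ)/def2-SVP. Partner B carries the HOMO of partner B at -6.9 eV at B3LYP-D3(BJ)/def2-SVP and the LUMO of partner B at -1.0 eV at B3LYP-D3(BJ)/def2-SVP. Two pairings are open, each running from the highest filled orbital of one partner to the lowest empty orbital of the other. Which gap is the wider? The gap from the HOMO of partner B to the LUMO of partner A at B3LYP-D3(BJ)/def2-SVP, 5.3 eV, is larger than the gap from the HOMO of partner A to the LUMO of partner B at B3LYP-D3(BJ)/def2-SVP, 5.0 eV.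

Now read the drawing atom by atom. The step drawn here, read from left to right, is an addition of an N-H bond across a carbonyl oxide. In partner A, C8 bears two methyl groups and is double-bonded to O6, which carries the positive formal charge. O9 hangs on O6 and carries the negative one. In partner B, N3 bears two hydrogens, one of them H3, and a methylene group that links it to a six-membered ring with five fluorine atoms. Compare this with the product. Two bonds must form, C8-N3 and O9-H3, and one must break, N3-H3. C8-O6 drops to a single bond. Does nitrogen reach carbon first, or does H3 move first, or do both happen in one motion?

Go to the saddle point, which has a single imaginary frequency of 219i cm-1. The optimised structure shows lengths of 2.08 Å for C8-N3 and 1.81 Å for O9-H3 and 1.05 Å for N3-H3 at the transition state. Beside these stand an N3-H3 distance of 1.03 Å at the reactant end of the path and a C8-N3 distance of 1.46 Å at the product end of the path.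

How far has each bond come? By bond order is meant the Wiberg bond order in the IAO basis, by charge the IAO charge, at B3LYP-D3(BJ)/def2-SVP. C8-N3 has made 34% of its change in bond order at the transition state, and O9-H3 has made 8% of its change in bond order. N3-H3 has made 9% of its change in bond order. On average the three forming and breaking bonds stand at 17% of their change in bond order, and the transition state is early. As for the sequence, along the path C8-N3 changes before O9-H3, and along the path O9-H3 and N3-H3 change together. The path has a single stage.

Which molecule gives electrons by this point? Partner B has given up 0.20 e of charge at the transition state, and partner A has taken up 0.20 e of charge at the transition state. The nitrogen atom itself shows -0.56 e on N3 at the reactant end of the path and -0.44 e on N3 at the transition state.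

What does it cost to bend each partner into its saddle-point shape? For the energies, here the level is ωB97M-V/def2-TZVP//B3LYP-D3(BJ)/def2-SVP in the gas phase, energies are told in electronic energy and a barrier is measured from the separated molecules, save where something else is named. The electronic distortion energy of partner A at B3LYP-D3(BJ)/def2-SVP in the gas phase, 15.6 kcal/mol, is larger than that of partner B, 4.1 kcal/mol. Opposite this cost stands an electronic interaction energy of -28.3 kcal/mol between the two distorted partners at the transition state at B3LYP-D3(BJ)/def2-SVP in the gas phase.

How high is the step? The calculation gives a barrier of -4.1 kcal/mol in electronic energy above the separated molecules at ωB97M-V/def2-TZVP//B3LYP-D3(BJ)/def2-SVP in the gas phase. Beside it stands a barrier of 8.1 kcal/mol in electronic energy above the complex of the two partners at ωB97M-V/def2-TZVP//B3LYP-D3(BJ)/def2-SVP in the gas phase. The minus sign means that the saddle point lies below the separated molecules, which first bind to a complex 12.2 kcal/mol below them.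

Where does the step end? The product side comes with a reaction energy that comes to -42.5 kcal/mol in electronic energy between the separate, relaxed molecules of the two sides at ωB97M-V/def2-TZVP//B3LYP-D3(BJ)/def2-SVP in the gas phase.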